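Start with me at the drawing: `C[C:1]1=[C:8](C)[CH:3]([OH:2])N1>>C[C:1]1([OH:2])N[CH:3]=[C:8]1C`. What sits at the reacting atoms? C1 carries a methyl group and the ring nitrogen, C8 carries a methyl group, and C3 carries a hydroxyl group, a hydrogen and the ring nitrogen. Sorted by what happens to the bonds, this step stands with steps that start from one molecule, from two public data sets, recomputed alike, in which likewise a carbon-oxygen bond forms, a carbon-oxygen bond breaks, a carbon-carbon single bond becomes a double bond and a carbon-carbon double bond becomes a single bond. In the steps of one class the same bonds change and the same ones share an atom; the members have at most 10 non-hydrogen atoms. Now you can walk through the reactant, `C[C:1]1=[C:8](C)[CH:3]([OH:2])N1`. It is a four-membered ring of C1, C8, C3 and one nitrogen that bears a hydrogen, and the ring's one double bond joins C1 to C8. Where does that leave the two carbons that share the oxygen in this step? C1 and C3 are both bonded to the ring nitrogen, and C8 stands between them. Which bonds change? C3-O2 breaks and C1-O2 forms, and O2 keeps its hydrogen. C1-C8 drops to a single bond, and C3-C8 rises to a double bond. At the saddle point, C1, O2, C3 and C8 form a ring of four atoms. And what is new in the product, `C[C:8]1=[CH:3]N[C:1]1(C)[OH:2]`? C1 now holds the hydroxyl group next to its methyl group, and C3 holds a hydrogen and the ring nitrogen, with no oxygen on it. On geometries from B3LYP-D3(BJ)/def2-SVP throughout: electronic energies in the gas phase, with barriers from the minimum at the reactant end of the path. This step's barrier reads 85.6 kcal/mol at B3LYP-D3(BJ)/def2-SVP and 83.9 kcal/mol at ωB97M-V/def2-TZVP, a move by -1.7 kcal/mol. Its class, 302 steps computed alike, has a median of +0.7 kcal/mol for that change, with eight of ten from -1.5 kcal/mol to +4.4 kcal/mol: this step lies under the lower end of that span. A median move of +0.7 kcal/mol is less than the scatter around it: the allowance counts for more than the median; take the barrier at B3LYP-D3(BJ)/def2-SVP of a next step computed alike and add the median of its class; the barrier at ωB97M-V/def2-TZVP should lie within 3.7 kcal/mol of that: the sum lay that near in eight of ten or more of the steps counted. This step itself: 85.6 kcal/mol at B3LYP-D3(BJ)/def2-SVP against 83.9 kcal/mol at ωB97M-V/def2-TZVP, 1.7 kcal/mol apart; with the median added 86.3 kcal/mol, 2.4 kcal/mol apart: within the allowance; on this step the median added makes the miss larger, not smaller; that allowance is the span's longer side from the median: a step can lie beyond the end nearer the median and within the allowance. The 302 steps counted include this step.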